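Student: When someone quotes "the barrier" for this step, which number do they actually mean?

Tutor: Look at the drawing first: `[CH2:8]=[N+:5]=[N-:2].C[C:6](C)=[CH:4]C1CCC1>>C[C:6]1(C)[CH2:8][N:5]=[N:2][C@@H:4]1C1CCC1`. C6 carries two methyl groups, C4 carries one hydrogen and the cyclobutyl ring, C8 is the methylene end of `[CH2:8]=[N+:5]=[N-:2]`, and N2 is its terminal nitrogen. Two bonds form, C8-C6 and N2-C4, while C6-C4 and C8-N5 drop to single bonds. The product `C[C:6]1(C)[CH2:8][N:5]=[N:2][C@@H:4]1C1CCC1` holds a five-membered ring of C4, C6, C8, N5 and N2.

The step drawn here, read from left to right, is a 1,3-dipolar cycloaddition of a diazo compound to an alkene.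

The forecaster reasoned that this alkene had no activating group and that its orbital interaction with the dipole would be weak. It expected the methyl groups on C6 and the cyclobutyl group on C4 to add to the cost of the approach. It therefore expected a barrier above those of activated alkenes. The forecaster also reasoned that turning two pi bonds into two sigma bonds would release much energy, and it expected the loss of alkene conjugation to temper that slightly, but it was mistaken about the conjugation: this alkene has only alkyl substituents and is not conjugated.

To attach a figure to any of this, we need a convention: energies are given in electronic energy at ωB97M-V/def2-TZVP//B3LYP-D3(BJ)/def2-SVP in the gas phase and a barrier is counted from the separated molecules, unless something else is named. On those terms the calculation arrives at a barrier of 19.7 kcal/mol above the separated molecules, in electronic energy at ωB97M-V/def2-TZVP//B3LYP-D3(BJ)/def2-SVP in the gas phase. The blind forecast of 23.0 kcal/mol for the barrier in electronic energy above the separated molecules at ωB97M-V/def2-TZVP//B3LYP-D3(BJ)/def2-SVP in the gas phase was 3.3 kcal/mol too high.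

That is the bare electronic energy of the saddle point. With zero-point energy, the same saddle point has a barrier of 21.5 kcal/mol above the separated molecules, in electronic energy with zero-point energy at ωB97M-V/def2-TZVP//B3LYP-D3(BJ)/def2-SVP in the gas phase. Enthalpy gives a barrier of 20.5 kcal/mol above the separated molecules, in enthalpy at ωB97M-V/def2-TZVP//B3LYP-D3(BJ)/def2-SVP in the gas phase.

The free energy of activation is the difference in Gibbs free energy between the saddle point and the separated reactants, at a chosen temperature and standard state. Here it comes out as a barrier of 33.7 kcal/mol above the separated molecules, in free energy (harmonic, 1 atm) at ωB97M-V/def2-TZVP//B3LYP-D3(BJ)/def2-SVP in the gas phase. Treating the low modes differently gives a barrier of 33.9 kcal/mol above the separated molecules, in free energy (low modes after Grimme, 1 atm) at ωB97M-V/def2-TZVP//B3LYP-D3(BJ)/def2-SVP in the gas phase. Changing the standard state gives a barrier of 31.8 kcal/mol above the separated molecules, in free energy (harmonic, 1 M) at ωB97M-V/def2-TZVP//B3LYP-D3(BJ)/def2-SVP in the gas phase. With both changes, the saddle point has a barrier of 32.0 kcal/mol above the separated molecules, in free energy (low modes after Grimme, 1 M) at ωB97M-V/def2-TZVP//B3LYP-D3(BJ)/def2-SVP in the gas phase.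

Now keep the geometries and change the method. On the geometries optimised at B3LYP-D3(BJ)/def2-SVP, the saddle point's and those of the minima on both sides, the barrier in electronic energy above the separated molecules in the gas phase comes to 15.9 kcal/mol at B3LYP-D3(BJ)/def2-SVP, 22.7 kcal/mol at B3LYP/6-31G(d), 18.9 kcal/mol at ωB97X-D/def2-SVP, 21.8 kcal/mol at ωB97X-D/def2-TZVP and 19.7 kcal/mol at ωB97M-V/def2-TZVP. Each of these can be set beside the method that produced the geometries. Set against B3LYP-D3(BJ)/def2-SVP, B3LYP/6-31G(d)//B3LYP-D3(BJ)/def2-SVP raises the barrier, counted from the separated molecules, by 6.8 kcal/mol; both barriers are in electronic energy in the gas phase. Next, set against B3LYP-D3(BJ)/def2-SVP, ωB97X-D/def2-SVP//B3LYP-D3(BJ)/def2-SVP raises the barrier, counted from the separated molecules, by 3.0 kcal/mol; both barriers are in electronic energy in the gas phase. Then, set against B3LYP-D3(BJ)/def2-SVP, ωB97X-D/def2-TZVP//B3LYP-D3(BJ)/def2-SVP raises the barrier, counted from the separated molecules, by 5.9 kcal/mol; both barriers are in electronic energy in the gas phase.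

The last question is the surrounding medium. Going from the gas phase to a conductor-like polarizable continuum model of acetonitrile at B3LYP-D3(BJ)/def2-SVP, in electronic energy, moves the barrier, counted from the separated molecules, by 0.9 kcal/mol: the two values count as about the same. With the other model of the same solvent, going from the gas phase to the SMD (solvation model based on density) continuum model of acetonitrile at B3LYP-D3(BJ)/def2-SVP, in electronic energy, moves the barrier, counted from the separated molecules, by 0.1 kcal/mol: the two values count as about the same. Turning to the second solvent, going from the gas phase to a conductor-like polarizable continuum model of toluene at B3LYP-D3(BJ)/def2-SVP, in electronic energy, moves the barrier, counted from the separated molecules, by 0.6 kcal/mol: the two values count as about the same. In the last of the four, going from the gas phase to the SMD (solvation model based on density) continuum model of toluene at B3LYP-D3(BJ)/def2-SVP, in electronic energy, moves the barrier, counted from the separated molecules, by 0.1 kcal/mol: the two values count as about the same.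

Where does the step lead? The path closes with a -26.4 kcal/mol reaction energy between the minima at the two ends of the path, in electronic energy at B3LYP-D3(BJ)/def2-SVP in the gas phase. Its ends also show a -34.1 kcal/mol reaction energy between the minima at the two ends of the path, in electronic energy at ωB97M-V/def2-TZVP//B3LYP-D3(BJ)/def2-SVP in the gas phase. The two sides show a -38.6 kcal/mol reaction energy between the separate, relaxed molecules of the two sides, in electronic energy at ωB97M-V/def2-TZVP//B3LYP-D3(BJ)/def2-SVP in the gas phase. The blind forecast of -35.0 kcal/mol for the reaction energy in electronic energy between the separate, relaxed molecules of the two sides at ωB97M-V/def2-TZVP//B3LYP-D3(BJ)/def2-SVP in the gas phase was 3.6 kcal/mol too high.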